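I look at the groups on the reacting atoms in this drawing: `C/[CH:8]=[CH:1]/[CH:7]=[CH2:3].O=C1C=CC(=O)[CH:9]=[C:2]1Br>>C[C@H:8]1[CH:1]=[CH:7][CH2:3][C@H:9]2C(=O)C=CC(=O)[C@@:2]12Br`. C8 carries a methyl group. C3 is a bare methylene end. C1 and C7 are the diene's two inner carbons. On the ring, C2 carries the bromine and C9 a hydrogen. Each of those two ring atoms sits next to a carbonyl carbon.

As drawn, from left to right, this step is a Diels-Alder reaction.

Now I read the bond changes off the drawing. Two bonds form, C3-C9 and C8-C2. C7-C1 rises to a double bond. C3-C7 and C1-C8 each drop to a single bond, and so does C9-C2. C2 keeps its bromine.

The saddle point and the minima on both sides were optimised at B3LYP-D3(BJ)/def2-SVP. At the saddle point the reacting atoms form a ring of six atoms, and the shape is endo: the rest of the ring that holds C9 and C2 points towards C7 and C1. I have two questions. How high is the barrier on these structures? What does each further level give as a single point on them?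

The setting, unless another is named: electronic energy, B3LYP-D3(BJ)/def2-SVP, the gas phase; a barrier is measured from the separated molecules. I start from a barrier above the separated molecules, in electronic energy at B3LYP-D3(BJ)/def2-SVP in the gas phase that comes to 2.5 kcal/mol. The first single point keeps the density functional and changes the basis set, and it gives a barrier above the separated molecules, in electronic energy at B3LYP-D3(BJ)/6-31G(d)//B3LYP-D3(BJ)/def2-SVP in the gas phase that comes to 2.3 kcal/mol. Next I hold that basis set and change the density functional, and the calculation finds a barrier above the separated molecules, in electronic energy at M06-2X/6-31G(d)//B3LYP-D3(BJ)/def2-SVP in the gas phase that comes to 6.6 kcal/mol. Last, I change both the density functional and the basis set, and I note a barrier above the separated molecules, in electronic energy at PBE0-D3(BJ)/def2-TZVP//B3LYP-D3(BJ)/def2-SVP in the gas phase that comes to 3.7 kcal/mol.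

Now the two ends of the step. What separates them at each level? I begin with a reaction energy between the separate, relaxed molecules of the two sides, in electronic energy at B3LYP-D3(BJ)/def2-SVP in the gas phase that comes to -40.3 kcal/mol. In the same order of levels, the next entry is a reaction energy between the separate, relaxed molecules of the two sides, in electronic energy at B3LYP-D3(BJ)/6-31G(d)//B3LYP-D3(BJ)/def2-SVP in the gas phase that comes to -39.5 kcal/mol. Then I have a reaction energy between the separate, relaxed molecules of the two sides, in electronic energy at M06-2X/6-31G(d)//B3LYP-D3(BJ)/def2-SVP in the gas phase that comes to -45.8 kcal/mol. The last entry is a reaction energy between the separate, relaxed molecules of the two sides, in electronic energy at PBE0-D3(BJ)/def2-TZVP//B3LYP-D3(BJ)/def2-SVP in the gas phase that comes to -42.2 kcal/mol.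

I return to the barriers and set each single point against the geometry's own level. From B3LYP-D3(BJ)/def2-SVP to B3LYP-D3(BJ)/6-31G(d)//B3LYP-D3(BJ)/def2-SVP the barrier, counted from the separated molecules, moves by 0.2 kcal/mol, which counts as about the same; both barriers are in electronic energy in the gas phase. For the next level, from B3LYP-D3(BJ)/def2-SVP to M06-2X/6-31G(d)//B3LYP-D3(BJ)/def2-SVP the barrier, counted from the separated molecules, rises by 4.1 kcal/mol; both barriers are in electronic energy in the gas phase. For the last one, from B3LYP-D3(BJ)/def2-SVP to PBE0-D3(BJ)/def2-TZVP//B3LYP-D3(BJ)/def2-SVP the barrier, counted from the separated molecules, rises by 1.2 kcal/mol; both barriers are in electronic energy in the gas phase.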